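What can be read off the drawing before any energy is asked for? The reactant `N[C:3](=[CH2:5])/[C:9](O)=[CH:6]/O` is an open chain of four carbons, C5, C3, C9 and C6. C5 is a methylene end. C3 bears the amino group, C9 a hydroxyl group, and C6 a hydroxyl group and one hydrogen. The product `N[C:3]1=[C:9](O)[CH:6](O)[CH2:5]1` is a ring of four carbons. To get there, C6-C5 forms. C3-C5 drops to a single bond, C9-C6 drops to a single bond, and C9-C3 rises to a double bond. The reacting atoms at the transition state form a ring of four atoms.

What would one say from the structures alone? The forecaster reasoned that this is a ring closure of a conjugated chain through one transition state. It thought no intermediate plausible, so it expected the bonds to change in one stage. The forecaster argued that the closure should cost energy, since the open chain would be stabilised by its amino and hydroxyl groups. The hydroxyl group on C6 would, it reasoned, end up on a saturated ring carbon. From such a costly step the forecaster inferred that the transition state should be late. For the barrier, the forecaster assumed that the unsubstituted closure would already be demanding, and it expected the substituents to push the value up.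

Now the path itself. Two conventions have to be fixed, or the numbers mean nothing. On the energies, barriers are counted from the minimum at the reactant end of the path; unless something else is named they are given in electronic energy, in the gas phase, at B3LYP-D3(BJ)/def2-SVP. On the bonds, by bond order is meant the Wiberg bond order in the IAO basis.

Where do C5 and C6 stand at the start of the stretch, and what has been paid by then? In the calculation, at 2% of the stretch of the path in which the bonds change the electronic energy at B3LYP-D3(BJ)/def2-SVP in the gas phase is 16.5 kcal/mol above the minimum at the reactant end of the path, with C6-C5 at 2.61 Å (bond order 0.11).

The next thing to know is the top of the profile: how close are the two ends there, and what does the bond between them amount to? Along the computed path, at 56% of that stretch the energy is 36.6 kcal/mol, with C6-C5 at 2.14 Å (bond order 0.55). That point is the saddle point, for which the calculation gives a barrier of 36.6 kcal/mol in electronic energy above the minimum at the reactant end of the path at B3LYP-D3(BJ)/def2-SVP in the gas phase. Does this number depend on the method? Recomputing the energy on the same geometry yields a barrier of 37.0 kcal/mol in electronic energy above the minimum at the reactant end of the path at ωB97M-V/def2-TZVP//B3LYP-D3(BJ)/def2-SVP in the gas phase.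

What became of the forecast can now be said. As to the height, the blind forecast of 40.0 kcal/mol for the barrier in electronic energy above the minimum at the reactant end of the path at B3LYP-D3(BJ)/def2-SVP in the gas phase was 3.4 kcal/mol too high. On where the saddle point lies, the blind forecast that the transition state would be late does not hold: judged by how far the bond changes have come, the transition state is central. The forecast that the path would run in one stage holds: along the path the bonds change in one stage.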